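`C=C/[CH:4]=[CH:1]\[CH:7]=[CH:9]/[CH2:5]C(N)=O>>C=C[CH2:4]/[CH:1]=[CH:7]\[CH:9]=[CH:5]\C(N)=O`

`C=C/[CH:4]=[CH:1]\[CH:7]=[CH:9]/[CH2:5]c1ccc(F)cc1>>C=C[CH2:4]/[CH:1]=[CH:7]\[CH:9]=[CH:5]\c1ccc(F)cc1`

The two reactions shown share their class: either one, taken from left to right as drawn, is a [1,5]-sigmatropic hydrogen shift.

The single change between the two structures is the group on C5: a carbamoyl group in the carbamoyl member, a 4-fluorophenyl group in the 4-fluorophenyl member. On the left-hand side of each reaction stands an open carbon chain with three double bonds: one at the vinyl end, then C1-C4 and C9-C7. C5, at the other end of the chain, is a saturated carbon that bears H5, a second hydrogen and the group. On the right-hand side stands an open chain that also has three double bonds, and the former H5 now sits on C4, which has become a saturated carbon between the vinyl end and C1. For both members, the same bonds differ between the two sides. H5-C4 forms and H5-C5 breaks. C5-C9 and C7-C1 rise to a double bond, while C9-C7 and C1-C4 drop to a single bond. The group sits directly on C5, an atom whose bonds change, on each side: on the left-hand side C5 holds H5 as well, and on the right-hand side C5 is a double-bonded carbon with one hydrogen. The atoms of the group belong to none of the bonds that change.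

The structures of reactants and products were optimised once, at B3LYP-D3(BJ)/def2-SVP, and both levels use them; gas phase and electronic energy are common to the four reaction energies; a reaction energy is, for both members, the difference between the reactant and the product, each at its lowest located minimum, left-hand side subtracted from right-hand side; a difference of 1.0 kcal/mol or less is too close to call; above that, the lower reaction energy is the more negative or less positive one. Taken at M06-2X/def2-TZVP, the reaction energy is 2.9 kcal/mol in the carbamoyl member's case and 0.5 kcal/mol in the 4-fluorophenyl member's: the 4-fluorophenyl member is lower in reaction energy by 2.4 kcal/mol. At ωB97M-V/def2-TZVP the carbamoyl member shows a reaction energy of 2.0 kcal/mol, the 4-fluorophenyl member one of 0.5 kcal/mol: a difference of 1.5 kcal/mol, and the 4-fluorophenyl member lies lower. The 4-fluorophenyl member's reaction energy less the carbamoyl member's equals the energy of an exchange on paper, in which the 4-fluorophenyl member's reaction runs forwards and the carbamoyl member's backwards. The carbamoyl member's reaction energy shifts by -0.9 kcal/mol between M06-2X/def2-TZVP and ωB97M-V/def2-TZVP; the 4-fluorophenyl member's shifts by 0.0 kcal/mol; the difference reads -2.4 kcal/mol at M06-2X/def2-TZVP and -1.5 kcal/mol at ωB97M-V/def2-TZVP and so changes by 0.9 kcal/mol. From 105 reactions of this class 146 pairs were formed and counted: this change of level shifts a reaction energy by 0.6 kcal/mol and the difference within a pair by 0.2 kcal/mol, median sizes; in eight pairs out of ten the difference changes by at most 0.6 kcal/mol; for the 65 pairs that can be ranked at M06-2X/def2-TZVP, the ranking at ωB97M-V/def2-TZVP is the same in 63, reversed in none and too close to call in 2; this pair is part of that count. For one more pair from the class, take the difference as it stands at M06-2X/def2-TZVP and use that value at ωB97M-V/def2-TZVP: eight pairs out of ten stay within 0.6 kcal/mol; of the 65 ranked pairs the ranking survives in 63; for a single reaction energy the median shift is 0.6 kcal/mol, two times the difference's 0.2 kcal/mol or more; agreement between the two settings is counted; the accuracy of either level is a separate matter. For this pair the rule is off by 0.9 kcal/mol, a miss outside the 0.6 kcal/mol that covers eight pairs in ten; at M06-2X/def2-TZVP as at ωB97M-V/def2-TZVP, the lower reaction energy belongs to the 4-fluorophenyl member.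

How often such an estimate holds was counted on some computed cases of the class; for further cases it may hold less often.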